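Which bonds change in the reaction `C/[N:1]=[N+:2](\C)[N-:6]c1ccccc1.FC(F)(F)[C:7]#[CH:5]>>C[N:1]1[N:2](C)[N:6](c2ccccc2)[CH:5]=[C:7]1C(F)(F)F`, and how high is its barrier?

The answer starts from the groups on the reacting atoms. The partner `C/[N:1]=[N+:2](\C)[N-:6]c1ccccc1` holds a chain of three nitrogens, N1, N2 and N6. N1 is the end of the chain that carries a methyl group, and it is drawn with a double bond to N2. N2, the centre of the chain, carries the other methyl group and a formal positive charge. N6, the opposite end, carries the phenyl ring and a formal negative charge, and a single bond ties it to N2. The two formal charges cancel, so the molecule is neutral as drawn. The alkyne `FC(F)(F)[C:7]#[CH:5]` has its triple bond between C5 and C7. C5 is the terminal carbon and carries a hydrogen; C7 carries the trifluoromethyl group. Each partner thus has two unlike ends: methyl against phenyl on the nitrogen chain, hydrogen against trifluoromethyl on the alkyne.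

The product `C[N:1]1[N:2](C)[N:6](c2ccccc2)[CH:5]=[C:7]1C(F)(F)F` shows how these ends pair. The methyl-bearing N1 is joined to C7, the carbon with the trifluoromethyl group, and the phenyl-bearing N6 is joined to C5, the carbon with the hydrogen. Going round the ring as drawn gives N1, N2, N6, C5, C7 and back to N1, a ring of five atoms. Every ring atom keeps its substituent, and the product carries no formal charges.

Two bonds form, N1-C7 and N6-C5, and none breaks. N1-N2 drops to a single bond. C7-C5 drops from a triple to a double bond, the one double bond of the ring. N2-N6 is drawn as a single bond in both the partner and the product. At the transition state the reacting atoms form a ring of five atoms. What remains is the energy of that saddle point.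

Each number in a solvent rests on single points at the gas-phase geometries, in electronic energy at B3LYP-D3(BJ)/def2-SVP, and is set against the gas phase; the barrier is counted from the complex of the two partners; up to 0.5 kcal/mol counts as about the same. The calculation gives this step a barrier of 15.8 kcal/mol in the gas phase. With the conductor-like model, acetonitrile raises the barrier by 0.2 kcal/mol; toluene raises it by 0.1 kcal/mol: both count as about the same as in the gas phase. With SMD, acetonitrile leaves the barrier unchanged to the tenth of a kcal/mol; toluene lowers it by 0.4 kcal/mol: both count as about the same as in the gas phase. For each solvent the two continuum models, the conductor-like one and SMD, give barriers within 0.5 kcal/mol of each other. By charge is meant the IAO charge. The labelled atoms are the chain nitrogens N1, N2 and N6 and the alkyne carbons C5 and C7; at them N1-C7 and N6-C5 form, N1-N2 drops to a single bond and C7-C5 drops from a triple to a double bond. At the transition state the labelled atoms bear 0.20 e less charge, signs aside, than at the reactant end of the path. Of every 100 steps computed alike whose labelled atoms bear over 0.10 e less charge, signs aside, at the transition state, acetonitrile in the conductor-like model lowers the barrier in 31, leaves it about the same in 35 and raises it in 34: this step is one of the 35 with about the same barrier; in SMD acetonitrile leaves this step's barrier about the same.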